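In `c1(NC(N(c2c(cnc[c:3]2)OC(=O)c2ccc(cc2)OCC)C[CH:1]=[CH2:6])=O)ccccc1` the unpaired electron stands on C3, a carbon of the pyridine ring. One ring neighbour of C3 bears a hydrogen and is bonded to the ring nitrogen. The other ring neighbour carries a nitrogen atom with two substituents: the allyl group and a urea carbonyl whose second nitrogen bears a phenyl group. The following ring carbon holds the oxygen of an ester group, whose benzoyl ring bears an ethoxy group. In the allyl group, C1 and C6 share the double bond, and C6 is the terminal methylene carbon.

The product as drawn is `c1(C(=O)Oc2c3N(C(=O)Nc4ccccc4)C[CH:1][CH2:6][c:3]3cnc2)ccc(cc1)OCC`.

In kind, the step is an attack of an aryl radical on an allyl group that makes a six-membered ring.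

Which bonds change? C6-C3 forms. C6-C1 becomes single, and in the product the unpaired electron stands on C1. The new ring runs through C3, C6, C1, the methylene carbon, the allyl-bearing nitrogen and the ring carbon that carries this nitrogen.

How much does the double bond stretch at the transition state? The calculation returns C6-C1 of length 1.32 Å at the path's reactant end and a C6-C1 distance of 1.34 Å at the saddle point.

How close do the two carbons of the new bond come there? The transition state has C6-C3 measuring 2.34 Å at the saddle.

What do these two bonds look like once the ring is closed? The closed ring shows C6-C3 at 1.51 Å at the path's product end and a C6-C1 distance of 1.49 Å at the path's product end.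

What is the barrier? For the energies, this text keeps to the setting: gas-phase free energy (low modes treated after Grimme, 298 K, 1 atm), with barriers measured from the starting minimum. Behind both geometries and energies stands OrbMol v2, a neural network potential. The climb comes out as a 4.1 kcal/mol barrier. The path was followed from a single starting conformer.

And where does the step finish? Its balance is a -38.8 kcal/mol reaction energy from one end of the path to the other. The potential approximates ωB97M-V with def2-TZVPD.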